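The bonds to make and break, by atom label, come from this reaction: `O=C1CC[N+:3](=[CH2:2])[N-:8]1.COC[CH:5]=[CH2:6]>>COC[C@H:5]1[CH2:2][N:3]2CCC(=O)[N:8]2[CH2:6]1`. The step drawn here, read from left to right, is a 1,3-dipolar cycloaddition of an azomethine imine to an alkene. Two bonds form: C2-C5 and N8-C6. C2-N3 drops to a single bond, and C5-C6 drops to a single bond. The azomethine imine `[CH2:2]=[N+:3]1CCC(=O)[N-:8]1` is a five-membered ring of N3, N8, a carbonyl carbon and two methylene carbons. N8 is bonded to the carbonyl carbon and carries the formal negative charge. N3 carries the formal positive charge and holds C2 outside the ring as a methylene end. The alkene `[CH2:6]=[CH:5]COC` is allyl methyl ether: C6 is its terminal methylene, and C5 bears one hydrogen and the methoxymethyl group. The product `COC[C@H:5]1[CH2:2][N:3]2CCC(=O)[N:8]2[CH2:6]1` has no formal charges. N3 and N8 are shared by two five-membered rings, the ring of the azomethine imine and a new one made of C2, N3, N8, C6 and C5. C5 is a stereocentre as drawn and stands between C2 and C6. As its zero a barrier has the separated molecules; the barriers told here are electronic energies, all at B3LYP-D3(BJ)/def2-SVP; every structure stays as optimised in the gas phase; a solvent model changes the energy alone. For this step a barrier of 4.2 kcal/mol in the gas phase stands beside one of 6.9 kcal/mol in a conductor-like polarizable continuum model of toluene, and the shift is +2.7 kcal/mol. Across the 222 steps counted in this class, the shifts centre on a median of +1.6 kcal/mol, with eight of ten inside +0.8 kcal/mol to +2.6 kcal/mol; this step belongs to those counted and lies above that span. For a further step that belongs to this class, its barrier in the gas phase plus 1.6 kcal/mol stands for the one in the conductor-like model of toluene, in most cases within 1.0 kcal/mol, the span's greatest distance from the median; the margin speaks of the shift alone and leaves open whether the continuum model is right; with 1.0 kcal/mol of margin on 1.6 kcal/mol, eight cases of ten share the sign of the shift, while its size runs from +0.8 kcal/mol to +2.6 kcal/mol. Worked through for this step, 4.2 kcal/mol plus 1.6 kcal/mol equals 5.8 kcal/mol; the calculation in the conductor-like model of toluene gives 6.9 kcal/mol; the two lie 1.1 kcal/mol apart, outside the margin; without the 1.6 kcal/mol of the rule the gap is 2.7 kcal/mol.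

How often such an estimate holds was counted on some computed cases of the class; for further cases it may hold less often.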